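I read the drawing and commit to it: `c12c(-c3ccc(cc3)F)csc2ncnc1SC[CH2:1].[CH2:3]=[CH:6]C#N>>c1cc(ccc1-c1c2c(sc1)ncnc2SC[CH2:1][CH2:3][CH:6]C#N)F`. In the substrate, C1 is a methylene carbon with an unpaired electron. Its neighbour is a second methylene carbon, and that one is bonded to a sulfur on the fused ring system. In the acrylonitrile, C3 is the terminal methylene carbon of the alkene. C6 is its partner and bears the cyano group. Now the bonds. C1-C3 forms. C3-C6 falls to a single bond. In the product, the unpaired electron sits on C6, next to the cyano group. What happens here is an addition of a carbon radical to an alkene bearing an acceptor group. I turn to the geometry. How close are C1 and C3 at the saddle? The optimised structure has a C1-C3 length of 2.32 Å in the transition structure. The new bond in the product comes to a C1-C3 distance of 1.53 Å in the path's last minimum. What about the alkene bond? I note a C3-C6 separation of 1.33 Å at the path's start, a C3-C6 distance of 1.35 Å in the transition structure and a C3-C6 distance of 1.49 Å at the product end of the path. Now I need energies, and I fix the convention: gas-phase free energy (298 K and 1 atm, low modes after Grimme) is meant, counted from the complex of the two partners. Both energies and geometries rest on OrbMol v2, which is a neural network potential. How high does the barrier lie? The computation returns a barrier that comes to 9.0 kcal/mol. Where does the step finish? I write down a reaction energy of -25.7 kcal/mol between the two end minima. The barrier starts from a single arrangement and conformer of the partners, and a lower one is not ruled out. The potential was fitted to ωB97M-V with def2-TZVPD.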